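`c1c(c(OC)c(OC)cc1C(NNC(c1ccc([S:6](=O)([C@@H:3]2[CH2:4][CH2:7][C@H:8]([CH3:2])[CH2:5][CH2:1]2)=O)cc1)=O)=O)OC`

A sulfonyl group, S6, hangs off C3 and a methyl group, C2, hangs off C8. Beyond S6 the chain continues to a benzene ring, then through a carbonyl, a pair of bonded nitrogens and another carbonyl to a further benzene ring carrying methoxy groups.

`c1c(c(OC)c(OC)cc1C(NNC(c1ccc([S:6](=O)([C@@H:3]2[CH2:4][CH2:7][C@H:8]([CH3:2])[CH2:5][CH2:1]2)=O)cc1)=O)=O)OC`

The part that moves is the ring C3-C4-C7-C8-C5-C1, and the long aromatic arm rides along on S6. The origin of both geometries and energies is OrbMol v2 (a neural network potential). What kind of motion am I looking at here? No bond forms or breaks: this is a cyclohexane ring leaving its chair. And how do S6 and C2 stand on the ring at the outset? S6 on C3 is axial and C2 on C8 is equatorial in the starting chair. A chair with an axial group need not be the lower of the ring's two chairs. Where does the ring go, and how deep is its pucker along the way? From the chair the ring moves to a twist-boat. The ring's puckering amplitude reads 0.58 Å at the transition state, against 0.54 Å in the chair and 0.79 Å in the twist-boat. Now for the energy bookkeeping. Barriers count from the first minimum, as gas-phase electronic energy. Leaving the chair takes a climb of 9.1 kcal/mol to the saddle point. The barrier is that of a single initial conformer. The twist-boat sits behind a barrier of 4.8 kcal/mol for the way back. Counted from the start, the final form is 4.3 kcal/mol higher. Note the level behind these energies. The potential imitates ωB97M-V in def2-TZVPD. That is the whole walk for this ring. Other ways out of this chair, and the other chair, were not computed.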